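`[CH-:2]=[NH2+:1].C[CH2:7][C:3](C)(C(N)=O)[OH:8]`

The forecaster thought of a single ring-shaped event as soon as it saw the two molecules. I retell that reasoning before I work through the case myself. The forecaster pictured C2 doing two jobs in one transition state. It would take H8 away from O8, and it would also reach for C7. The forecaster reasoned that the proton transfer should be the easy part. The cleavage of the carbon-carbon bond was expected to be the costly part, and the forecaster thought that this cleavage would set the barrier. The forecaster argued that the nitrogen beside C2 should tame the carbon somewhat, so the barrier was expected to stay noticeable. The forecaster judged that the carboxamide group on C3 would make the cleavage more acceptable. A strong energetic pull toward the products was expected as well. The forecaster inferred that this pull should keep the carbon skeleton close to its starting shape. The proton was expected to sit roughly midway between oxygen and carbon. The forecaster concluded that C2-H8 would still be somewhat stretched and that H8-O8 would already be stretched past its resting value. In the forecaster's view the transition state would count as central.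

Now I go through it myself. I name the players: partner A is `[CH-:2]=[NH2+:1]`, which bears N1 and C2, and partner B is `C[CH2:7][C:3](C)([OH:8])C(N)=O`, which bears C3, H8, C7 and O8. The whole step reads `[CH-:2]=[NH2+:1].C[CH2:7][C:3](C)(C(N)=O)[OH:8]>>C[C:3](C(N)=O)=[O:8].C[CH2:7][CH2:2][NH2:1]`. I read off the drawn structures what has to happen. C2-H8 forms. C2-C7 forms. H8-O8 breaks. C7-C3 breaks. The products are `C[C:3](=[O:8])C(N)=O` and `C[CH2:7][CH2:2][NH2:1]`. The ring at the saddle point holds five of the named atoms, namely C2, C7, C3, O8 and H8. N1 stays outside it.

I begin with the geometry, and with the hydrogen. Where does H8 sit at the saddle point? The optimised structure has C2-H8 at 1.12 Å at the transition state, to be set beside C2-H8 at 1.10 Å at the product end of the path. On this length: the blind forecast of 1.35 Å for C2-H8 at the transition state came out 0.23 Å too long.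

I commit to that and turn to the oxygen side. The path starts with H8-O8 at 1.01 Å at the reactant end of the path. At the saddle point I find H8-O8 at 1.68 Å at the transition state. The forecast of 1.18 Å for H8-O8 came out 0.50 Å too short.

Next comes the carbon skeleton. The old bond stands with C7-C3 at 1.55 Å at the reactant end of the path and then with C7-C3 at 2.07 Å at the transition state. The new bond shows C2-C7 at 2.38 Å, against C2-C7 at 1.53 Å at the product end of the path.

Lengths are one measure. I want a second one, and that needs a definition: by bond order is meant the Wiberg bond order in the IAO basis, by charge the IAO charge, at B3LYP-D3(BJ)/def2-SVP. With that settled I go bond by bond. For the hydrogen, C2-H8 stands at 83% of its change in bond order at the transition state, and H8-O8 stands at 85% of its change in bond order. For the carbons, C7-C3 stands at 48% of its change in bond order, and C2-C7 stands at 25% of its change in bond order. At C7-C3, the carbon skeleton has moved further from its starting shape than the forecaster expected. As to the sequence, along the path H8-O8 changes before C7-C3, and along the path C2-C7 lags behind C2-H8. Along the path the bonds change in one stage. One more figure covers the set: the four forming and breaking bonds have made 60% of their change in bond order on average at the transition state. Regarding the place of the saddle point on the path, the blind forecast that the transition state would be central does not hold: the transition state is late.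

What does it cost each molecule to reach this shape? Here I need energies, and a convention for them: barriers are counted from the separated molecules; unless something else is named they are given in electronic energy, in the gas phase, at ωB97M-V/def2-TZVP//B3LYP-D3(BJ)/def2-SVP. On the cost of deformation, the electronic distortion energy of partner A at B3LYP-D3(BJ)/def2-SVP in the gas phase, 4.9 kcal/mol, is smaller than that of partner B, 135.8 kcal/mol. Against it the calculation sets an electronic interaction energy of -122.3 kcal/mol between the two distorted partners at the transition state at B3LYP-D3(BJ)/def2-SVP in the gas phase. Charge has moved as well: partner A has given up 0.34 e of charge at the transition state.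

The overall balance of the step is a -43.8 kcal/mol reaction energy in electronic energy between the separate, relaxed molecules of the two sides at ωB97M-V/def2-TZVP//B3LYP-D3(BJ)/def2-SVP in the gas phase.

The height of the climb is left. Two other methods come in ahead of the reference. One gives a barrier of 18.5 kcal/mol in electronic energy above the separated molecules at B3LYP-D3(BJ)/def2-SVP in the gas phase. Another gives a barrier of 29.6 kcal/mol in electronic energy above the separated molecules at M06-2X/def2-TZVP//B3LYP-D3(BJ)/def2-SVP in the gas phase. The reference value is a barrier of 30.2 kcal/mol in electronic energy above the separated molecules at ωB97M-V/def2-TZVP//B3LYP-D3(BJ)/def2-SVP in the gas phase. For this height, the blind forecast of 34.0 kcal/mol for the barrier in electronic energy above the separated molecules at ωB97M-V/def2-TZVP//B3LYP-D3(BJ)/def2-SVP in the gas phase came out 3.8 kcal/mol too high.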